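Notes to self on this one step: `CS[C:4](=[S:6])[O:9][C:8](C)(C)[CH2:5]c1ccco1>>CS[C:4]([SH:6])=[O:9].C[C:8](C)=[CH:5]c1ccco1`.

The forecaster pictured a single cyclic event with S6 taking H5 off C5 and C8-O9 breaking in the same motion.

The step drawn here, read from left to right, is a Chugaev elimination.

Before going on, read the drawing atom by atom. C4 carries a methylthio group, a double bond to S6 and a single bond to O9. O9 links C4 to C8. C8 carries two methyl groups and C5. C5 is a methylene group bearing the furan ring, and H5 is one of its two hydrogens. On the right stand `CS[C:4](=[O:9])[SH:6]`, where S6 holds the former H5 and O9 is the carbonyl oxygen on C4, and `C[C:8](C)=[CH:5]c1ccco1`, where C5 and C8 share a double bond and the furan ring sits on C5. Three drawn bonds are at stake: H5-S6 forms, while H5-C5 and C8-O9 break. Alongside them, C5-C8 rises to a double bond, O9-C4 rises to a double bond and C4-S6 drops to a single bond. Going round the reacting atoms, S6, C4, O9, C8, C5 and H5 make a ring of six atoms at the transition state.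

The forecaster reasoned that the two methyl groups on C8 would stabilise positive character as O9 leaves. It inferred that C8-O9 would stretch substantially. H5-C5 should lengthen only moderately. The forecaster thought the furan ring would conjugate with the growing double bond between C5 and C8. It argued that turning the thiocarbonyl into a carbonyl would be strongly favourable and would help the barrier. The forecaster judged that these effects would keep the barrier down. The forecaster pictured the transition state sitting roughly midway along the path. It reasoned that the advanced carbon-oxygen breaking would be balanced by a less developed hydrogen transfer.

Now the calculated structure. The saddle point is a true one, with a single imaginary frequency of 376i cm-1. Start at the carbon that gives up its hydrogen, where the optimised geometries have H5-C5 at 1.10 Å at the reactant end of the path and H5-C5 at 1.25 Å at the transition state. The forecast of 1.32 Å for H5-C5 came out 0.07 Å too long, which counts as a hit.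

The oxygen side comes next, with C8-O9 at 1.47 Å at the reactant end of the path and C8-O9 at 2.21 Å at the transition state. The forecast of 2.10 Å for C8-O9 came out 0.11 Å too short, which counts as a hit.

The sulfur end of the hydrogen's trip still has to be looked at: the path has H5-S6 at 1.80 Å and H5-S6 at 1.36 Å at the product end of the path.

Lengths alone leave the bonds on separate scales, so bond orders come in here. The bond orders are of Wiberg's kind, in the IAO basis and the charges are IAO charges, at B3LYP-D3(BJ)/def2-SVP. The saddle point has an H5-S6 bond order of 0.32 at the transition state, an H5-C5 bond order of 0.57 and a C8-O9 bond order of 0.21. The three bonds that only change order in the drawing come with a C5-C8 bond order of 1.26, an O9-C4 bond order of 1.56 and a C4-S6 bond order of 1.26. As for progress, H5-S6 stands at 34% of its change in bond order. Its partner at the hydrogen is next: H5-C5 stands at 39% of its change in bond order. On the oxygen side, C8-O9 stands at 76% of its change in bond order. The three forming and breaking bonds have made 50% of their change in bond order on average. The blind forecast that the transition state would be central holds: the transition state is central.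

Now the sequence along the path. Along the path the bonds change in one stage. Along the path C8-O9 changes before H5-C5, and along the path H5-C5 and H5-S6 change together. O9 is worth a line in these notes, carrying -0.31 e on O9 at the reactant end of the path and -0.45 e on O9 at the transition state. The motion at the saddle point gets divided up as well. H5-S6 makes up 51% of the stretching of the three forming and breaking bonds in the imaginary mode, H5-C5 makes up 33% of the stretching of the three forming and breaking bonds in the imaginary mode, and C8-O9 makes up 17% of the stretching of the three forming and breaking bonds in the imaginary mode.

Now the energies. The level is ωB97M-V/def2-TZVP//B3LYP-D3(BJ)/def2-SVP in the gas phase, the energies are given in electronic energy and a barrier is counted from the minimum at the reactant end of the path, unless something else is named. The step as a whole comes to a 7.1 kcal/mol reaction energy between the minima at the two ends of the path, in electronic energy at ωB97M-V/def2-TZVP//B3LYP-D3(BJ)/def2-SVP in the gas phase. Two continuum surroundings go into the notes for reference. At B3LYP-D3(BJ)/def2-SVP, in electronic energy, the SMD (solvation model based on density) continuum model of acetonitrile in place of the gas phase lowers the barrier, counted from the reactant at its lowest located minimum, by 3.5 kcal/mol. At B3LYP-D3(BJ)/def2-SVP, in electronic energy, the SMD (solvation model based on density) continuum model of toluene in place of the gas phase lowers the barrier, counted from the reactant at its lowest located minimum, by 1.8 kcal/mol.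

Last, the barrier itself, method by method. On the geometries optimised at B3LYP-D3(BJ)/def2-SVP, the saddle point's and those of the minima on both sides, the barrier in electronic energy above the minimum at the reactant end of the path in the gas phase comes to 29.7 kcal/mol at B3LYP-D3(BJ)/def2-SVP, 30.6 kcal/mol at B3LYP-D3(BJ)/6-31G(d), 35.7 kcal/mol at ωB97X-D/def2-SVP, 33.8 kcal/mol at ωB97X-D/def2-TZVP and 35.9 kcal/mol at ωB97M-V/def2-TZVP. The blind forecast of 31.0 kcal/mol for the barrier in electronic energy above the minimum at the reactant end of the path at ωB97M-V/def2-TZVP//B3LYP-D3(BJ)/def2-SVP in the gas phase came out 4.9 kcal/mol too low.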